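Start with what you can read off the drawing. Take `C[CH:7]=[N+:3]=[N-:4]`. Its carbon C7 carries a methyl group and one hydrogen and is double-bonded to N3. N3 bears a formal positive charge and is bonded in turn to the terminal nitrogen N4, which bears a formal negative charge. Now take `c1coc(C[C:5]#[CH:1])n1`. Its triple bond joins C5 and C1. What sits on these two carbons? C1 carries a hydrogen and nothing else. C5 carries a methylene group, and that methylene leads on to a five-membered ring with one oxygen and one nitrogen in it.

You have two unlike ends on each molecule. How can they meet? A ring of five atoms has to close, with C7, N3 and N4 from one molecule and C5 and C1 from the other. Two bonds form in either case, and the open question is which carbon of the triple bond goes where.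

One pairing is the substituted carbon at carbon path, `C[CH:7]=[N+:3]=[N-:4].c1coc(C[C:5]#[CH:1])n1>>C[C@@H:7]1[N:3]=[N:4][CH:1]=[C:5]1Cc1ncco1`. Here C7-C5 forms and N4-C1 forms, giving `C[C@@H]1N=NC=C1Cc1ncco1`. The other pairing is the substituted carbon at nitrogen path, `C[CH:7]=[N+:3]=[N-:4].c1coc(C[C:5]#[CH:1])n1>>C[C@H:7]1[N:3]=[N:4][C:5](Cc2ncco2)=[CH:1]1`. Here C7-C1 forms and N4-C5 forms, giving `C[C@@H:7]1[CH:1]=[C:5](Cc2ncco2)[N:4]=[N:3]1`. The names tell you what C5, the carbon with the methylene arm, is bonded to in the new ring: C7 in one case, N4 in the other. On both paths C7-N3 drops to a single bond and C5-C1 drops to a double bond.

What would someone expect who sees only these structures? The forecaster reasoned that the methylene arm would act as a weak perturbation on the triple bond. The forecaster thought that the filled orbital of the diazo molecule would meet the empty orbital of the triple bond. The forecaster argued that this empty orbital would have its larger lobe at C1 and that C7 should bond there. The forecaster reasoned that pairing C7 with C1 would also keep the methyl group away from the arm on C5. The forecaster expected that the substituted carbon at nitrogen path would have the lower barrier.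

Unless something else is named, barriers are counted from the separated molecules and given in electronic energy, in the gas phase, at ωB97M-V/def2-TZVP//B3LYP-D3(BJ)/def2-SVP. Concerning the two barriers, the blind forecast that the substituted carbon at nitrogen path would have the lower barrier does not hold: the barrier in electronic energy above the separated molecules at ωB97M-V/def2-TZVP//B3LYP-D3(BJ)/def2-SVP in the gas phase on the substituted carbon at carbon path, 12.6 kcal/mol, and that on the substituted carbon at nitrogen path, 13.3 kcal/mol, are about the same.

Now follow each path to its saddle point, where the reacting atoms form a ring of five atoms. At the saddle point of the one pairing you find 2.28 Å for C7-C5 and 2.31 Å for N4-C1 at the transition state of the substituted carbon at carbon path. The rival pairing shows 2.24 Å for C7-C1 and 2.39 Å for N4-C5 at the transition state of the substituted carbon at nitrogen path. One word on terms before you go on: by bond order is meant the Wiberg bond order in the IAO basis, by charge the IAO charge, at B3LYP-D3(BJ)/def2-SVP. How far along the path do these saddle points stand? The transition state is early in both paths.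

What, then, separates the two barriers? The barrier in electronic energy above the separated molecules at ωB97M-V/def2-TZVP//B3LYP-D3(BJ)/def2-SVP in the gas phase of the substituted carbon at nitrogen path and that of the substituted carbon at carbon path lie 0.7 kcal/mol apart, which counts as about the same. The substituted carbon at carbon path and the substituted carbon at nitrogen path lie too close to name a winner.

What of the two ends of the diazo molecule? The two paths are about the same in the charge on C7 and the charge on N4, all at the transition state. Turn your attention to the other two reacting atoms, the carbons of the triple bond. There you find -0.07 e on C5 at the transition state of the substituted carbon at carbon path and -0.25 e on C1. Beside these stand -0.06 e on C5 at the transition state of the substituted carbon at nitrogen path and -0.25 e on C1.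

And the products, with their rings closed? The reaction energy in electronic energy between the separate, relaxed molecules of the two sides at ωB97M-V/def2-TZVP//B3LYP-D3(BJ)/def2-SVP in the gas phase on the substituted carbon at carbon path, -60.4 kcal/mol, and that on the substituted carbon at nitrogen path, -61.0 kcal/mol, are about the same.

One more pair of barriers remains for you to read. The barrier in electronic energy above the separated molecules at B3LYP-D3(BJ)/def2-SVP in the gas phase on the substituted carbon at nitrogen path, 10.2 kcal/mol, is higher than that on the substituted carbon at carbon path, 8.7 kcal/mol.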